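Groups sit on both ends of the reacting chain in `C=[C:3]([C:4](C)=O)/[CH:7]=[CH:5]\O>>C=[C:3]=[CH:7][C@@H:5](O)[C:4](C)=O`: C3 bears a methylene carbon through a double bond and the acetyl group through its carbonyl carbon C4, while C5 bears a hydroxyl group and one hydrogen. A carbon-carbon bond forms, a carbon-carbon bond breaks, a carbon-carbon single bond becomes a double bond and a carbon-carbon double bond becomes a single bond: this pattern the step shares with the other members of its class, steps that start from one molecule, all from two public data sets, all recomputed at one level. The sorting looks at the changing bonds and at which of them share an atom, at nothing beyond in the molecule; the members hold up to 10 non-hydrogen atoms. The reactant `C=[C:3](/[CH:7]=[CH:5]\O)[C:4](C)=O` is an open-chain dienol, and C4 holds a carbonyl oxygen and a methyl group beside its bond to C3. A single bond joins C3 to C7, which carries one hydrogen, and a double bond joins C7 to C5. As drawn, that double bond has the hydroxyl group and C3 on the same side. C4-C5 forms and C4-C3 breaks, so the acetyl group is bonded to C5 in the product. C3-C7 rises to a double bond and C5-C7 drops to a single bond. At the saddle point, C3, C4, C5 and C7 form a ring of four atoms. The product `C=[C:3]=[CH:7][C@@H:5](O)[C:4](C)=O` is an allene: C3 now bears two double bonds, one to the methylene carbon and one to C7. C5 is now a saturated stereocentre, drawn with one configuration, bearing hydrogen, hydroxyl, C4 and C7. The carbonyl carbon C4 now stands next to the carbon that bears the hydroxyl group. The two barriers told here count from the minimum at the reactant end of the path; in this class one molecule passes through the saddle point; all at B3LYP-D3(BJ)/def2-SVP, geometries and harmonic frequencies too, as an ideal gas at 298.15 K and 1 atm. The Gibbs free energy of activation is the electronic barrier plus the changes in zero-point energy and thermal enthalpy, plus the entropy term, which is minus the temperature times the change in entropy. This step's barrier goes from 92.6 kcal/mol in electronic energy to 89.0 kcal/mol in free energy: by -3.6 kcal/mol. Four in five of 812 counted steps of the class show a correction from -3.8 kcal/mol to -0.1 kcal/mol, median -2.1 kcal/mol; this step's correction lies inside that range. With 2.1 kcal/mol taken off, the electronic barrier met the barrier in free energy within 2.0 kcal/mol in at least four of five counted steps; the same serves for a further step of the class. Tried on this step: 92.6 kcal/mol with 2.1 kcal/mol taken off comes to 90.5 kcal/mol; the calculation gives 89.0 kcal/mol: 1.5 kcal/mol off, inside the margin.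

How often such an estimate holds was counted on some computed cases of the class; for further cases it may hold less often.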